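Start with what sits on the reacting atoms in `[CH:3]#[N+:7][CH2-:6].C[Si](C)(C)C[C:5]#[CH:2]>>C[Si](C)(C)C[C:5]1=[CH:2][CH2:6][N:7]=[CH:3]1`. The step drawn here, read from left to right, is a 1,3-dipolar cycloaddition of a nitrile ylide to an alkyne. In the ylide, C3 carries one hydrogen and is triply bonded to N7, which bears the formal positive charge; C6, on the other side of N7, is a methylene carbon with the formal negative charge. In the alkyne, C2 is the terminal carbon and carries one hydrogen, while C5 carries a methylene group with a trimethylsilyl group on it. Two bonds form: C3-C5 joins the hydrogen-bearing end of the ylide to the inner alkyne carbon, and C6-C2 joins the methylene end to the terminal carbon. C5-C2, a triple bond in the alkyne, is a double bond in the product. The product has a new five-membered ring with one nitrogen and no formal charges, and a carbon-nitrogen double bond where the ylide had its triple bond. Electronic energies in the gas phase, barriers from the separated molecules; both levels on geometries from B3LYP-D3(BJ)/def2-SVP. Between B3LYP-D3(BJ)/def2-SVP and B3LYP-D3(BJ)/def2-TZVP this step's barrier moves by +1.5 kcal/mol: from 7.8 kcal/mol to 9.3 kcal/mol. Computed alike, 415 steps of its class show a median move of +1.6 kcal/mol; the middle eight tenths reach from +1.3 kcal/mol to +2.2 kcal/mol: this step lies inside that span. Take the barrier at B3LYP-D3(BJ)/def2-SVP of a next step computed alike and add the median of its class; the barrier at B3LYP-D3(BJ)/def2-TZVP should lie within 0.6 kcal/mol of that: eight of ten or more of the steps counted came within the allowance. Taken as it is, this step's barrier at B3LYP-D3(BJ)/def2-SVP misses the one at B3LYP-D3(BJ)/def2-TZVP by 1.5 kcal/mol; after the median is added the sum, 9.4 kcal/mol, stands 0.1 kcal/mol away, within the allowance. This step belongs to the 415 steps counted.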